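The frontier orbital energies of the two partners open this case, `N#Cc1ccc(/[CH:7]=[N+:4]2/CCC(=O)[N-:8]2)cc1.[CH2:1]=[O:6]>>N#Cc1ccc([C@H:7]2[N:4]3CCC(=O)[N:8]3[CH2:1][O:6]2)cc1`, in which partner A is `N#Cc1ccc(/[CH:7]=[N+:4]2/CCC(=O)[N-:8]2)cc1`, which bears N4, C7 and N8, and partner B is `[CH2:1]=[O:6]`, which bears C1 and O6. The levels in question are the HOMO of partner A at -6.2 eV at B3LYP-D3(BJ)/def2-SVP and the LUMO of partner A at -2.8 eV at B3LYP-D3(BJ)/def2-SVP. Alongside them stand the HOMO of partner B at -7.4 eV at B3LYP-D3(BJ)/def2-SVP and the LUMO of partner B at -1.3 eV at B3LYP-D3(BJ)/def2-SVP.

The step drawn here, read from left to right, is a 1,3-dipolar cycloaddition of an azomethine imine to a carbonyl group.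

The drawn structures define what has to change. Partner A contains a five-membered ring with a carbonyl group. C7 carries an aryl ring bearing the cyano group and is doubly bonded to N4, the ring nitrogen with the formal positive charge. N8, its neighbour in the ring, has the formal negative charge and is bonded to the carbonyl carbon. In partner B, C1 is doubly bonded to O6. C7-O6 forms, N8-C1 forms, C7-N4 drops to a single bond and O6-C1 drops to a single bond. The product has two five-membered rings that share a nitrogen-nitrogen bond.

Several questions remain open. How long are the forming bonds at the transition state, how far has each come, and where does that point lie along the path? The optimised saddle point has 2.07 Å for C7-O6 and 1.82 Å for N8-C1 at the transition state. The path ends with C7-O6 measuring 1.42 Å at the product end of the path and N8-C1 measuring 1.46 Å.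

For the next questions, the charges are IAO charges and the bond orders are of Wiberg's kind, in the IAO basis, at B3LYP-D3(BJ)/def2-SVP. The new connections carry a C7-O6 bond order of 0.30 at the transition state and an N8-C1 bond order of 0.56. The two double bonds of the drawing carry a C7-N4 bond order of 1.39 and an O6-C1 bond order of 1.40. In terms of progress, C7-O6 has made 30% of its change in bond order, and N8-C1 has made 56% of its change in bond order. Across the pair, the two forming bonds have made 43% of their change in bond order on average. The same structure has a synchronicity of 0.70 at the transition state. On its position, the transition state is central, and the path runs in one stage.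

Which partner gives electrons? From the orbitals, the gap from the HOMO of partner B to the LUMO of partner A at B3LYP-D3(BJ)/def2-SVP, 4.6 eV, is smaller than the gap from the HOMO of partner A to the LUMO of partner B at B3LYP-D3(BJ)/def2-SVP, 5.0 eV. From the charges, partner A has given up 0.20 e of charge at the transition state, and partner B has taken up 0.20 e of charge at the transition state.

What does it cost to bend each partner into shape, and how high is the barrier? For the energies, unless something else is named, an energy here is a free energy (low modes after Grimme, 1 M) at PBE0-D3(BJ)/def2-SVP on geometries from B3LYP-D3(BJ)/def2-SVP in the gas phase and a barrier is counted from the complex of the two partners. On the cost of bending, the electronic distortion energy of partner A at B3LYP-D3(BJ)/def2-SVP in the gas phase, 18.0 kcal/mol, is larger than that of partner B, 13.8 kcal/mol. In the full balance, the 18.0 kcal/mol of electronic energy to distort partner A, the 13.8 kcal/mol of electronic energy to distort partner B and the electronic interaction energy of -27.7 kcal/mol between them add up to the barrier of 4.1 kcal/mol in electronic energy above the separated molecules at B3LYP-D3(BJ)/def2-SVP in the gas phase. The calculation gives a barrier of 13.7 kcal/mol above the complex of the two partners, in free energy (low modes after Grimme, 1 M) at PBE0-D3(BJ)/def2-SVP//B3LYP-D3(BJ)/def2-SVP in the gas phase.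

Where does the step end? The computed profile closes with a reaction energy that comes to -15.7 kcal/mol between the minima at the two ends of the path, in free energy (low modes after Grimme, 1 M) at PBE0-D3(BJ)/def2-SVP//B3LYP-D3(BJ)/def2-SVP in the gas phase.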